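`C[C:1]#[N+:6][CH-:2][C:3](CC#N)=[CH2:8]`

Note to self: one saddle point, several correct barriers. Start with the drawing. C1 carries a methyl group and is joined by a triple bond to N6, which has the formal plus charge. C2, the other neighbour of N6, bears one hydrogen and the formal minus charge. C3 is bonded to C2, carries a cyanomethyl group and has a double bond to C8, a methylene end.

The step as drawn: `C[C:1]#[N+:6][CH-:2][C:3](CC#N)=[CH2:8]>>C[C:1]1=[N:6][CH:2]=[C:3](CC#N)[CH2:8]1`

The step drawn here, read from left to right, is a 1,5-electrocyclisation of a C-vinyl nitrile ylide.

C1-C8 is the new bond. The product as drawn has a five-membered ring. C3-C8 drops to a single bond and C2-C3 rises to a double bond, while C1-N6 goes from drawn triple to drawn double. The formal charges on N6 and C2 are gone in the product.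

How high is the saddle point between these two ends? Is that height one number, or does it shift with the kind of energy and with the level? And where does the step land?

For everything below: unless something else is named, an energy here is an electronic energy at ωB97M-V/def2-TZVP on geometries from B3LYP-D3(BJ)/def2-SVP in the gas phase, and a barrier is counted from the reactant at its lowest located minimum. The calculation finds a barrier in electronic energy above the reactant at its lowest located minimum at ωB97M-V/def2-TZVP//B3LYP-D3(BJ)/def2-SVP in the gas phase that comes to 10.5 kcal/mol.

Now walk from one kind of energy to the next, keeping the same saddle point each time. Zero-point energy comes in, and the step has a barrier in electronic energy with zero-point energy above the reactant at its lowest located minimum at ωB97M-V/def2-TZVP//B3LYP-D3(BJ)/def2-SVP in the gas phase that comes to 10.1 kcal/mol. Moving on to enthalpy, the step shows a barrier in enthalpy above the reactant at its lowest located minimum at ωB97M-V/def2-TZVP//B3LYP-D3(BJ)/def2-SVP in the gas phase that comes to 9.5 kcal/mol.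

The free energy of activation is the difference in free energy between the saddle point and the reactant, the quantity that enters the rate constant of a step. With the harmonic treatment, the step carries a barrier in free energy (harmonic, 1 atm) above the reactant at its lowest located minimum at ωB97M-V/def2-TZVP//B3LYP-D3(BJ)/def2-SVP in the gas phase that comes to 10.7 kcal/mol. The low modes can be handled another way, and the step then carries a barrier in free energy (low modes after Grimme, 1 atm) above the reactant at its lowest located minimum at ωB97M-V/def2-TZVP//B3LYP-D3(BJ)/def2-SVP in the gas phase that comes to 10.7 kcal/mol. The standard state is the last switch on this side. For the harmonic treatment, the switch leaves a barrier in free energy (harmonic, 1 M) above the reactant at its lowest located minimum at ωB97M-V/def2-TZVP//B3LYP-D3(BJ)/def2-SVP in the gas phase that comes to 10.7 kcal/mol. For the low-mode treatment, it leaves a barrier in free energy (low modes after Grimme, 1 M) above the reactant at its lowest located minimum at ωB97M-V/def2-TZVP//B3LYP-D3(BJ)/def2-SVP in the gas phase that comes to 10.7 kcal/mol.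

Next, hold the geometries fixed and change the level alone. With the saddle point and the minima on both sides kept as optimised at B3LYP-D3(BJ)/def2-SVP, the barrier in electronic energy above the reactant at its lowest located minimum in the gas phase comes to 13.8 kcal/mol at B3LYP-D3(BJ)/def2-SVP, 12.9 kcal/mol at B3LYP-D3(BJ)/6-31G(d), 12.9 kcal/mol at M06-2X/6-311+G(d,p), 11.8 kcal/mol at PBE0-D3(BJ)/def2-TZVP and 10.5 kcal/mol at ωB97M-V/def2-TZVP. Now each one against the geometry's own level. For the first, in electronic energy in the gas phase, the change from B3LYP-D3(BJ)/def2-SVP to B3LYP-D3(BJ)/6-31G(d)//B3LYP-D3(BJ)/def2-SVP moves the barrier, counted from the reactant at its lowest located minimum, by 0.9 kcal/mol, which counts as about the same. For the second, in electronic energy in the gas phase, the change from B3LYP-D3(BJ)/def2-SVP to M06-2X/6-311+G(d,p)//B3LYP-D3(BJ)/def2-SVP moves the barrier, counted from the reactant at its lowest located minimum, by 0.9 kcal/mol, which counts as about the same. For the third, in electronic energy in the gas phase, the change from B3LYP-D3(BJ)/def2-SVP to PBE0-D3(BJ)/def2-TZVP//B3LYP-D3(BJ)/def2-SVP lowers the barrier, counted from the reactant at its lowest located minimum, by 2.0 kcal/mol.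

Now the end of the path. The step shows a reaction energy of -42.0 kcal/mol in electronic energy between the minima at the two ends of the path at B3LYP-D3(BJ)/def2-SVP in the gas phase. The path carries a reaction energy of -51.0 kcal/mol in electronic energy between the minima at the two ends of the path at ωB97M-V/def2-TZVP//B3LYP-D3(BJ)/def2-SVP in the gas phase.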